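`C/[CH:8]=[CH:3]/[CH:1]=[CH2:4].[CH2:9]=[CH2:5]`

What can be read off the drawings before any number is asked for? In both members a diene meets `[CH2:9]=[CH2:5]`. The new bonds C4-C9 and C8-C5 form, and a cyclohexene results. The one change sits on C8, an atom that itself gains a bond: a methyl group in `[CH2:4]=[CH:1]/[CH:3]=[CH:8]/C`, a methoxy group in `[CH2:4]=[CH:1]/[CH:3]=[CH:8]/OC`. C4, the other end of the diene, is an unsubstituted methylene end in both.

The forecaster reasoned that the lone pair on oxygen would push up the filled frontier orbital of the diene. It reasoned that the gap to the vacant orbital of the partner would then shrink. The methyl group was thought to do little to the orbital energies. The forecaster expected the methoxy member to have the lower barrier, and it expected the difference to be moderate.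

To test that, a convention for energies has to be fixed: energies are given in electronic energy at ωB97M-V/def2-TZVP//B3LYP-D3(BJ)/def2-SVP in the gas phase, unless something else is named, and a barrier is counted from the separated molecules. On which member comes out below: the blind forecast that the methoxy member would have the lower barrier does not hold: the barrier in electronic energy above the separated molecules at ωB97M-V/def2-TZVP//B3LYP-D3(BJ)/def2-SVP in the gas phase for the methoxy member, 23.5 kcal/mol, is higher than that for the methyl member, 22.4 kcal/mol. As to the size of the difference, the blind forecast of 2.5 kcal/mol for the gap by which the methoxy member would lie below the other, both barriers taken in electronic energy above the separated molecules at ωB97M-V/def2-TZVP//B3LYP-D3(BJ)/def2-SVP in the gas phase, came out 3.6 kcal/mol too large. From one member to the other, the barrier in electronic energy above the separated molecules at ωB97M-V/def2-TZVP//B3LYP-D3(BJ)/def2-SVP in the gas phase of the methyl member lies 1.1 kcal/mol below that of the methoxy member.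

What has to be known next is the shape of each saddle point, where the reacting atoms form a ring of six. The changed group stands on C8. The bond to ask about at once is C8-C5, and with it how far each bond has come; for that, bond orders are Wiberg bond orders in the IAO basis, at B3LYP-D3(BJ)/def2-SVP. The comparison finds that the two members are about the same in the C8-C5 distance, the share of its change in bond order that C4-C9 has made and the share of its change in bond order that C8-C5 has made, all at the transition state. Within the methyl member, C4-C9 and C8-C5 are about equally far along at the transition state of the methyl member. On the position along the path, the transition state is early in both members.

That leaves the bond at the unsubstituted end. Between the two optimised structures, C4-C9 at the transition state of the methoxy member, 2.17 Å, is shorter than that bond at the transition state of the methyl member, 2.24 Å. Inside the methoxy member, C8-C5 at the transition state of the methoxy member, 2.29 Å, is longer than C4-C9, 2.17 Å. Inside the methyl member, C4-C9 at the transition state of the methyl member, 2.24 Å, is shorter than C8-C5, 2.28 Å.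

Where does each step end? In the calculation, the reaction energy in electronic energy between the separate, relaxed molecules of the two sides at ωB97M-V/def2-TZVP//B3LYP-D3(BJ)/def2-SVP in the gas phase for the methyl member, -46.0 kcal/mol, is lower than that for the methoxy member, -42.9 kcal/mol.

Which C4-C9 distance goes with which barrier in this pair? In this pair the lower barrier in electronic energy above the separated molecules at ωB97M-V/def2-TZVP//B3LYP-D3(BJ)/def2-SVP in the gas phase goes with the longer C4-C9 distance at the transition state.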